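In `C[N:5](O)[C:1](=O)[C:4](C)(C)[C:7]#N>>C[C:4](C)=[C:1]=O.C[N:5](O)[C:7]#N` the bonds to be made and broken stand among four labelled atoms: N5-C7 forms, C4-C7 breaks and N5-C1 breaks, while C4-C1 rises to a double bond. What changes in this step is this: a carbon-nitrogen bond forms, a carbon-carbon bond breaks, a carbon-nitrogen bond breaks and a carbon-carbon single bond becomes a double bond; the class of this step holds steps that start from one molecule, taken from two public data sets and computed anew, that share one pattern of such changes with it. The class takes in which changing bonds share an atom and leaves out all else in a structure; in size the members go up to 10 non-hydrogen atoms. The reactant `C[N:5](O)[C:1](=O)[C:4](C)(C)[C:7]#N` is a hydroxamic acid, uncharged as drawn: an amide whose nitrogen N5 carries a methyl group and a hydroxyl group beside the acyl carbon C1. C1 is the carbonyl carbon, doubly bonded to its oxygen, and its third neighbour is C4. C4 is a quaternary carbon with four carbon neighbours: two methyl groups, C1 and C7. C7 is the carbon of a cyano group, triply bonded to its nitrogen. In the reactant N5 and C7 are three bonds apart, linked through C1 and C4. The group that changes partner is the cyano group, whose carbon C7 leaves C4 for N5. At the saddle point N5, C1, C4 and C7 form a ring of four atoms. The one reactant gives two uncharged products. The first, `C[C:4](C)=[C:1]=O`, is a ketene: C1 now bears two neighbours, C4 and oxygen, with a double bond to each. The second, `C[N:5](O)[C:7]#N`, is a cyanamide: N5 now bears the cyano group through C7, beside its methyl and hydroxyl groups. Counted from the minimum at the reactant end of the path: electronic energies, gas phase, geometries from B3LYP-D3(BJ)/def2-SVP throughout. 85.3 kcal/mol at M06-2X/def2-TZVP, 84.0 kcal/mol at ωB97M-V/def2-TZVP: this step's barrier moves by -1.3 kcal/mol between the two. In its class, 419 steps computed alike, the same change comes to +0.1 kcal/mol in the median and to between -1.2 kcal/mol and +1.2 kcal/mol in eight of ten: this step lies under the lower end of that span. The class's median move is small, +0.1 kcal/mol, so it is the allowance that counts; what carries over to a next step computed alike is the barrier at M06-2X/def2-TZVP plus the class's median, with an allowance of 1.3 kcal/mol, as an estimate of the barrier at ωB97M-V/def2-TZVP: the sum lay that near in eight of ten or more of the steps counted. Left as it stands, this step's 85.3 kcal/mol at M06-2X/def2-TZVP lies 1.3 kcal/mol from its barrier at ωB97M-V/def2-TZVP; the sum with the median, 85.4 kcal/mol, is 1.4 kcal/mol off, outside the allowance; here the barrier at M06-2X/def2-TZVP taken as it is lies nearer than the sum. This step is itself among the 419 steps counted.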